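The problem as it is set: the reaction `[H]/N=[CH:8]/[CH2:4][CH2:7][O:3]C>>[CH2:7]=[CH2:4].[H]/N=[CH:8]/[O:3]C` turns one chain molecule, `[H]/N=[CH:8]/[CH2:4][CH2:7][O:3]C`, into two molecules, `[CH2:7]=[CH2:4]` and `[H]/N=[CH:8]/[O:3]C`. How high is the barrier, and how long are C8-O3, C4-C8 and C7-O3 at the transition state? On the convention of the answer: unless something else is named, an energy here is an electronic energy at B3LYP-D3/TZVP in the gas phase, and a barrier is counted from the reactant as the data set optimised it on its own. The RGD1 data set gives the energies, at B3LYP-D3/TZVP; ours, on the set's geometries, are the bond orders and charges, at B3LYP-D3(BJ)/def2-SVP; the set assigned the saddle point to this reaction with a trained classifier, and it reports no path followed from it at a DFT level.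

The solution begins with the drawn structures. In the reactant the imine carbon C8 is bonded to the methylene carbon C4, C4 to the methylene carbon C7, and C7 to the ether oxygen O3, which also bears a methyl group. In the products C4 and C7 stand alone as a two-carbon alkene, and O3 sits on C8 with its methyl group and the imine nitrogen unchanged. Four bonds therefore differ as drawn between the two sides. C8-O3 forms. C4-C8 breaks. C7-O3 breaks. The link C7-C4 rises to a double bond. The four reacting atoms C8, C4, C7 and O3 make a ring of four atoms at the transition state, so all the change is confined to that small ring.

What would one expect from the structures alone? The forecaster reasoned that a thermal shift of an alkoxy group within a ring of four centres, with loss of an alkene, should be a costly process. It reasoned further that polar character in the new carbon-oxygen bond should soften the cost, since the oxygen lone pair could approach the imine carbon and the nitrogen could accept some negative charge. On the lengths, the forecaster expected both breaking bonds to be stretched but not lost. It expected C4-C8 to be the longer of the two, because it thought the carbon-carbon cleavage would come behind the oxygen transfer; that inference is mistaken, since a lagging cleavage leaves a bond less stretched, not more.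

The question of the height comes next. For this step the calculation gives a 75.5 kcal/mol barrier in electronic energy at B3LYP-D3/TZVP in the gas phase (above the reactant as the data set optimised it on its own). On the barrier: the blind forecast of 52.0 kcal/mol for the barrier in electronic energy at B3LYP-D3/TZVP in the gas phase (above the reactant as the data set optimised it on its own) lies 23.5 kcal/mol under the calculated value. The balance between the two sides is given as a 12.6 kcal/mol reaction energy in electronic energy at B3LYP-D3/TZVP in the gas phase (between the molecules of the two sides, each as the data set optimised it on its own). For the back reaction, in which the alkene and the imidate-type fragment recombine, the calculation gives a 62.9 kcal/mol reverse barrier in electronic energy at B3LYP-D3/TZVP in the gas phase (above the separate products, each as the data set optimised it on its own).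

The geometry of the four-atom ring is the second question. The calculated saddle point shows 1.59 Å for C8-O3 and 1.86 Å for C4-C8 and 1.87 Å for C7-O3 at the transition state. On the carbon-carbon bond that breaks: the forecast of 2.15 Å for C4-C8 is 0.29 Å longer than the calculated value. On the carbon-oxygen bond that breaks: the forecast of 2.05 Å for C7-O3 is 0.18 Å longer than the calculated value.

Lengths of different kinds of bond are awkward to set against each other, and bond orders offer a common scale. As to their meaning, the bond orders are of Wiberg's kind, in the IAO basis and the charges are IAO charges, at B3LYP-D3(BJ)/def2-SVP on the data set's geometries. For the new bond the calculation gives a bond order of 0.69 for C8-O3 at the transition state, and for the alkene link a bond order of 1.28 for C7-C4. For the two breaking bonds, the bond order of C4-C8 at the transition state, 0.56, is larger than that of C7-O3, 0.44. Each bond can also be placed by its share of the change between the reactant and the products: C8-O3 stands at 62% of its change in bond order at the transition state, and C4-C8 stands at 45% of its change in bond order. On this pair, at the transition state, C4-C8 is less advanced than C8-O3. For the third bond, C7-O3 stands at 54% of its change in bond order at the transition state. Over the ring, the three forming and breaking bonds have made 54% of their change in bond order on average, and the saddle point is central. What is shown is one stationary picture and its two sides; the assignment of that picture to this reaction rests on what was said of the data set above.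

In short: a barrier of 75.5 kcal/mol in electronic energy at B3LYP-D3/TZVP in the gas phase (above the reactant as the data set optimised it on its own); C8-O3 at 1.59 Å and C4-C8 at 1.86 Å and C7-O3 at 1.87 Å at the transition state.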